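Question: for the step `CC(=O)c1ccc(-c2ccc[c:2]([N:8]=[N+:9]=[N-:1])[n:4]2)cc1>>CC(=O)c1ccc(-c2ccc[c:2]3[n:8][n:9][n:1][n:4]23)cc1`, what is "the barrier", and how many numbers can stand for one and the same saddle point?

Answer. The bond to be made is N4-N1: N1, the terminal nitrogen of the azide chain on C2, has to reach N4, the ring nitrogen bonded to C2. Nothing has to be broken in the drawn structures: C2-N8 and N9-N1 stand on both sides of the arrow, and the chain of N8, N9 and N1 stays connected. The drawn reactant carries a formal plus on N9 and a formal minus on N1, and the drawn product carries no formal charges. The reactant has a six-membered ring with an open chain of three nitrogens on it; the product has a five-membered ring of four nitrogens and one carbon, fused to that six-membered ring. The acetyl-bearing benzene ring, attached to the other carbon next to N4, has no bond among those that change.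

As drawn, from left to right, this step is an azide-tetrazole ring closure.

How high does the saddle point between the two structures stand? Does that height stay the same when the energy is taken with other methods on the same geometries? And on which side of the reactant does the product end up?

Energies are given in electronic energy at ωB97M-V/def2-TZVP//B3LYP-D3(BJ)/def2-SVP in the gas phase, unless something else is named, and a barrier is counted from the reactant at its lowest located minimum.

For this ring closure the calculation finds a barrier of 19.9 kcal/mol in electronic energy above the reactant at its lowest located minimum at ωB97M-V/def2-TZVP//B3LYP-D3(BJ)/def2-SVP in the gas phase.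

That is one number for one saddle point. Side by side, the barrier in electronic energy above the reactant at its lowest located minimum in the gas phase, always with the saddle point and the minima on both sides as optimised at B3LYP-D3(BJ)/def2-SVP, comes to 20.9 kcal/mol at B3LYP-D3(BJ)/def2-SVP, 20.9 kcal/mol at M06-2X/6-31G(d), 19.8 kcal/mol at PBE0-D3(BJ)/def2-TZVP and 19.9 kcal/mol at ωB97M-V/def2-TZVP.

Taking the comparisons one at a time, going from B3LYP-D3(BJ)/def2-SVP to M06-2X/6-31G(d)//B3LYP-D3(BJ)/def2-SVP, in electronic energy in the gas phase, moves the barrier, counted from the reactant at its lowest located minimum, by 0.0 kcal/mol, which counts as about the same. In the second comparison, going from B3LYP-D3(BJ)/def2-SVP to PBE0-D3(BJ)/def2-TZVP//B3LYP-D3(BJ)/def2-SVP, in electronic energy in the gas phase, lowers the barrier, counted from the reactant at its lowest located minimum, by 1.1 kcal/mol.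

Where does the step lead? The ring closure has a reaction energy in electronic energy between the minima at the two ends of the path at B3LYP-D3(BJ)/def2-SVP in the gas phase that comes to 3.4 kcal/mol. The same closure shows a reaction energy in electronic energy between the minima at the two ends of the path at ωB97M-V/def2-TZVP//B3LYP-D3(BJ)/def2-SVP in the gas phase that comes to -2.5 kcal/mol.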